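The bonds to make and break in `c1c2C(=O)C(CC[N:6](CC(O)=O)C)(C(=O)c2ccc1)c1ccccc1.[CH3:7][Cl:8]>>c12ccccc1C(=O)C(c1ccccc1)(C2=O)CC[N+:6](C)(CC(=O)O)[CH3:7].[Cl-:8]`: N6-C7 forms, C7-Cl8 breaks. In the reactants N6 carries three carbons, and C7 is the methyl carbon of the chloromethane, bonded to Cl8. In the products N6 carries four carbons and a formal positive charge, and Cl8 stands alone as chloride. The carboxylic acid group and the five-membered ring, with its two ketone carbonyls and its phenyl group, appear unchanged on both sides. The change drawn is a displacement of halide from an alkyl halide by a tertiary amine.

So how high is the barrier of this step? Is that one number, or does it depend on the kind of energy and on what it is counted from? How far apart do the quotable values lie?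

Energies next; energies are gas-phase electronic energy, counted from the separated molecules, save where noted. The neural network potential OrbMol v2 gave energies and coordinates. For this step the calculation yields a barrier of 27.6 kcal/mol, in electronic energy, above the isolated molecules. The barrier comes from one initial conformer.

The next kind of energy on hand is free energy, with the low modes treated after Grimme. In that treatment each vibration's entropy lies between that of a harmonic oscillator and that of a free rotor, the softer the vibration the closer to the rotor, while zero-point energy and enthalpy stay harmonic. On that footing the saddle point has a barrier of 40.4 kcal/mol, in free energy (1 atm, 298 K, Grimme's treatment of low modes), above the isolated molecules. The barrier from the separate molecules climbs by 12.8 kcal/mol when free energy is used instead of electronic energy.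

That leaves the zero of the count: how far apart do the two zeros lie? The electronic barrier is 3.4 kcal/mol higher from the complex of both partners than from the isolated molecules. Put as a number, the step then shows a barrier of 31.0 kcal/mol, in electronic energy, above the partners' complex. The last number for this saddle point is a barrier of 34.0 kcal/mol, in free energy, above the partners' complex. The potential approximates ωB97M-V in def2-TZVPD.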